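`c1coc(/[CH:6]=[CH:8]\[CH2:2][O:1][C:7]#[N:9])c1`

The ring to keep in mind has six atoms, C6, C8, C2, O1, C7 and N9, in the step `c1coc(/[CH:6]=[CH:8]\[CH2:2][O:1][C:7]#[N:9])c1>>c1coc([C@@H:6]([N:9]=[C:7]=[O:1])[CH:8]=[CH2:2])c1`. Walk round it on the reactant side: C6 carries the furan ring and is double-bonded to C8, C8 is joined to the methylene carbon C2, C2 to O1, O1 to C7, and C7 is triple-bonded to N9. N9 and C6 are the two atoms whose new link closes the ring. N9-C6 forms and O1-C2 breaks. C8-C6 drops to a single bond, C2-C8 rises to a double bond, C7-O1 rises to a double bond, and N9-C7 drops to a double bond. On the product side N9 is bonded to C6, C7 stands between N9 and O1, and C8 and C2 make up a vinyl group on C6.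

As drawn, from left to right, this step is a [3,3]-sigmatropic rearrangement of an allylic cyanate or thiocyanate to an isocyanate or isothiocyanate.

Questions for this saddle point. How high is it? Is that one number, or does it change with the kind of energy? And from which starting point does the count run?

The convention for these notes: energies are given in electronic energy at ωB97M-V/def2-TZVP//B3LYP-D3(BJ)/def2-SVP in the gas phase and a barrier is counted from the reactant at its lowest located minimum, unless something else is named. For the plain electronic energy, the step has a barrier of 18.8 kcal/mol above the reactant at its lowest located minimum, in electronic energy at ωB97M-V/def2-TZVP//B3LYP-D3(BJ)/def2-SVP in the gas phase.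

Now through the kinds of energy, one at a time. With zero-point energy, the step shows a barrier of 17.3 kcal/mol above the reactant at its lowest located minimum, in electronic energy with zero-point energy at ωB97M-V/def2-TZVP//B3LYP-D3(BJ)/def2-SVP in the gas phase. Enthalpy is next, and here the step has a barrier of 17.1 kcal/mol above the reactant at its lowest located minimum, in enthalpy at ωB97M-V/def2-TZVP//B3LYP-D3(BJ)/def2-SVP in the gas phase.

The free energy of activation is the difference in free energy between the transition state and the starting reactant, the quantity that enters a rate constant. In the harmonic treatment, the step comes to a barrier of 18.1 kcal/mol above the reactant at its lowest located minimum, in free energy (harmonic, 1 atm) at ωB97M-V/def2-TZVP//B3LYP-D3(BJ)/def2-SVP in the gas phase. The barrier, counted from the reactant at its lowest located minimum, moves by 0.7 kcal/mol when free energy (harmonic, 1 atm) takes the place of electronic energy at B3LYP-D3(BJ)/def2-SVP in the gas phase: the two values count as about the same.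

Next, the treatment of the low modes. Here the step has a barrier of 17.6 kcal/mol above the reactant at its lowest located minimum, in free energy (low modes after Grimme, 1 atm) at ωB97M-V/def2-TZVP//B3LYP-D3(BJ)/def2-SVP in the gas phase. The barrier, counted from the reactant at its lowest located minimum, falls by 1.2 kcal/mol when free energy (low modes after Grimme, 1 atm) takes the place of electronic energy at B3LYP-D3(BJ)/def2-SVP in the gas phase.

The standard state comes last on this list. The harmonic treatment on the other standard state gives a barrier of 18.1 kcal/mol above the reactant at its lowest located minimum, in free energy (harmonic, 1 M) at ωB97M-V/def2-TZVP//B3LYP-D3(BJ)/def2-SVP in the gas phase. The low-mode treatment on that standard state gives a barrier of 17.6 kcal/mol above the reactant at its lowest located minimum, in free energy (low modes after Grimme, 1 M) at ωB97M-V/def2-TZVP//B3LYP-D3(BJ)/def2-SVP in the gas phase.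

Now the starting point of the count. One molecule goes in here, with no two partners to keep apart. The minimum at the reactant end of the path is a starting point of its own, and from it the step has a barrier of 18.8 kcal/mol above the minimum at the reactant end of the path, in electronic energy at ωB97M-V/def2-TZVP//B3LYP-D3(BJ)/def2-SVP in the gas phase.

Where does the step lead?

The step has a reaction energy that comes to -23.0 kcal/mol between the minima at the two ends of the path, in electronic energy at B3LYP-D3(BJ)/def2-SVP in the gas phase.

The step shows a reaction energy that comes to -22.9 kcal/mol between the minima at the two ends of the path, in electronic energy at ωB97M-V/def2-TZVP//B3LYP-D3(BJ)/def2-SVP in the gas phase.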